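The bonds to make and break can be read from the drawing: `Fc1cccc([C:1]#[N+:6][O-:5])c1.C[C:4]#[C:9]Br>>C[c:4]1[c:1](-c2cccc(F)c2)[n:6][o:5][c:9]1Br`. As drawn, from left to right, this step is a 1,3-dipolar cycloaddition of a nitrile oxide to an alkyne. Two bonds form, C1-C4 and O5-C9, and no bond breaks outright as drawn. On the left stands the nitrile oxide `[O-:5][N+:6]#[C:1]c1cccc(F)c1`, a chain of three atoms, C1, N6 and O5, with a triple bond between C1 and N6, a formal plus charge on N6 and a formal minus charge on O5. C1 carries a benzene ring, and that ring has a fluorine meta to C1. The partner is `C[C:4]#[C:9]Br`, a bromoalkyne with a triple bond between C4 and C9. C4 bears a methyl group and C9 bears the bromine. The new bond C1-C4 joins the aryl-bearing carbon to the methyl-bearing carbon, and the new bond O5-C9 puts the oxygen on the bromine-bearing carbon. On the right stands `C[c:4]1[c:1](-c2cccc(F)c2)[n:6][o:5][c:9]1Br`, an isoxazole, an uncharged ring of five atoms running C1, N6, O5, C9, C4. Where C1-N6 and C4-C9 were triple, each is drawn as a double bond of that ring in its ordinary form, and O5 has single bonds to N6 and C9.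

By reaction energy is meant the difference between the separate, relaxed molecules of the two sides; the geometries come from B3LYP-D3(BJ)/def2-SVP and stay the same at both levels; the comparison is of electronic energies in the gas phase. For this step the calculation gives a reaction energy of -80.5 kcal/mol at B3LYP-D3(BJ)/def2-SVP and of -75.5 kcal/mol at B3LYP-D3(BJ)/def2-TZVP, a shift of +5.0 kcal/mol. Within the class, over 373 counted steps, the median shift is +6.4 kcal/mol and eight of ten fall between +5.4 kcal/mol and +7.6 kcal/mol; this step, one of those counted, lies under that span. On a further step of the class, the estimate of the reaction energy at B3LYP-D3(BJ)/def2-TZVP is the value at B3LYP-D3(BJ)/def2-SVP plus 6.4 kcal/mol; 1.2 kcal/mol is the margin (how far that span reaches from its median); that margin is on the change of level alone. For this step the rule yields -80.5 kcal/mol plus 6.4 kcal/mol, that is -74.1 kcal/mol, against -75.5 kcal/mol at B3LYP-D3(BJ)/def2-TZVP; the difference, 1.4 kcal/mol, is outside the margin; without the median shift the two values lie 5.0 kcal/mol apart.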